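`C[C:3](=O)[C:4](=[O:5])/[CH:8]=[CH:1]/N`

Let us put the bonds on the board, starting with the one that has to be made and the one that has to be broken. C3-C1 forms, and C4-C3 breaks. We begin from `C[C:3](=O)[C:4](=[O:5])/[CH:8]=[CH:1]/N` and we want to reach `C[C:3](=O)[CH:1](N)[CH:8]=[C:4]=[O:5]`. In the starting molecule the acetyl carbon C3 is bonded to the neighbouring carbonyl carbon C4, and C4 carries O5 and the chain carbon C8, which is doubly bonded to C1, the carbon that bears the amino group. In the product the acetyl group stands on C1, next to the nitrogen. The acetyl group therefore walks from one end of a three-carbon unit to the other end. What it leaves is a carbon, C4, with only two neighbours.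

We follow the rest of the skeleton as drawn. C8-C1 drops to a single bond. C4-C8 rises to a double bond. C4 keeps its double bond to O5, so the product has two double bonds meeting at one carbon. At the saddle point, C3, C4, C8 and C1 form a ring of four atoms, and O5 hangs outside that ring.

Now we need energies, and a convention comes with them: energies are given in electronic energy at B3LYP-D3(BJ)/def2-SVP in the gas phase, unless something else is named, and a barrier is counted from the minimum at the reactant end of the path. The saddle point and the minima on both sides were optimised at B3LYP-D3(BJ)/def2-SVP, and each of the other levels enters as a single point on those geometries.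

What does the choice of level do to the height of this saddle point? We take the remaining levels one by one and ask the same question of each. We start with the nearest relative of the geometry's own level: in electronic energy in the gas phase, the change from B3LYP-D3(BJ)/def2-SVP to B3LYP/def2-SVP//B3LYP-D3(BJ)/def2-SVP raises the barrier, counted from the minimum at the reactant end of the path, by 1.3 kcal/mol. Next we move on to a different name and a different basis set: in electronic energy in the gas phase, the change from B3LYP-D3(BJ)/def2-SVP to M06-2X/def2-TZVP//B3LYP-D3(BJ)/def2-SVP raises the barrier, counted from the minimum at the reactant end of the path, by 1.1 kcal/mol. For the last level on our board, in electronic energy in the gas phase, the change from B3LYP-D3(BJ)/def2-SVP to ωB97M-V/def2-TZVP//B3LYP-D3(BJ)/def2-SVP moves the barrier, counted from the minimum at the reactant end of the path, by 0.8 kcal/mol, which counts as about the same.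

How high, then, is the climb for the acetyl walk in each case? In the same order of levels, the barrier in electronic energy above the minimum at the reactant end of the path in the gas phase, always with the saddle point and the minima on both sides as optimised at B3LYP-D3(BJ)/def2-SVP, comes to 65.2 kcal/mol at B3LYP-D3(BJ)/def2-SVP, 66.5 kcal/mol at B3LYP/def2-SVP, 66.3 kcal/mol at M06-2X/def2-TZVP and 65.9 kcal/mol at ωB97M-V/def2-TZVP.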